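How does this molecule come apart, and how high is the climb?

Read the groups off the drawing first: `[H]/N=[CH:2]/[C:3](C)=[N:6]\[C:8](N)=O>>C[C:3]#[N:6].[H]/N=[CH:2]/[C:8](N)=O`. C2 carries one hydrogen and is double-bonded to an imine nitrogen that bears its own hydrogen. Next to it stands C3, which carries the methyl group and is double-bonded to N6. N6 is joined to C8, and C8 carries a carbonyl oxygen and an amino group. C8-C2 forms, while C3-C2 and C8-N6 break. C3-N6 rises to a triple bond, and that gives the nitrile. So all the change runs around the four atoms C2, C3, N6 and C8.

From the structures one would expect trouble. The forecaster judged a four-center shift to be orbitally awkward. It reasoned that one event would have to break a carbon-carbon bond and a carbon-nitrogen bond through poorly aligned overlap. The new triple bond should pay back only part of that cost, and only at the end. The forecaster expected bond making to lead, with the electrophilic carbonyl carbon C8 accepting early partial bonding from C2. Cleavage of C3-C2 and C8-N6 should then come in a second phase beyond the saddle, which would make the path two-staged through a single transition state. The forecaster reasoned that bond formation would be partly advanced at the saddle and that bond breaking would have only begun, so the transition state should sit centrally.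

Now to the calculation. What follows is electronic energy at B3LYP-D3(BJ)/def2-SVP in the gas phase wherever nothing else is named, with each barrier counted from the minimum at the reactant end of the path. For the bonds, charges are IAO charges and bond orders are Wiberg bond orders in the IAO basis.

Look at C2 and its two partners, C3 and C8. 51% into the stretch of the path in which the bonds change, the electronic energy at B3LYP-D3(BJ)/def2-SVP in the gas phase stands at 93.2 kcal/mol above the minimum at the reactant end of the path; C8-C2 is 2.04 Å long (bond order 0.30), C3-C2 is 1.97 Å long (0.46), C8-N6 is 1.88 Å long (0.44).

Where does the transition state lie? The transition state comes at 55% of the stretch of the path in which the bonds change. The blind forecast that the transition state would be central holds: the three forming and breaking bonds have made 54% of their change in bond order at the transition state, on average: by that measure (under 40% early, over 60% late) it is central; where it lies on the way, in per cent of the stretch, is another measure.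

How high is that saddle? The climb comes out as a 95.2 kcal/mol barrier in electronic energy above the minimum at the reactant end of the path at ωB97M-V/def2-TZVP//B3LYP-D3(BJ)/def2-SVP in the gas phase. The path itself carries a 94.1 kcal/mol barrier in electronic energy above the minimum at the reactant end of the path at B3LYP-D3(BJ)/def2-SVP in the gas phase. The blind forecast of 48.0 kcal/mol for the barrier in electronic energy above the minimum at the reactant end of the path at B3LYP-D3(BJ)/def2-SVP in the gas phase was 46.1 kcal/mol too low.

Do the bonds change together or one after the other? Along the path C8-N6 and C3-C2 change together. The midpoints of the three bonds are worth reading: C8-N6 reaches half of its change at 48% of the stretch of the path in which the bonds change, C3-C2 reaches half of its change at 49% of that stretch, and C8-C2 reaches half of its change at 60% of that stretch. Both breaking bonds thus pass their midpoints before the saddle, so cleavage is further along there than the forecaster expected. Now the sequence. The blind forecast that C8-C2 would change before C8-N6 along the path has the numbers leaning against it: they put C8-N6 ahead, though not by enough on every measure for a firm call. As for the shape of the path, the forecast that the path would run in two stages does not hold: along the path the bonds change in one stage.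

Turn now to C8-C2 beyond the saddle. 99% into the stretch of the path in which the bonds change, the electronic energy at B3LYP-D3(BJ)/def2-SVP in the gas phase stands at 36.9 kcal/mol above the minimum at the reactant end of the path; C8-C2 is 1.59 Å long (bond order 0.89), C3-C2 is 2.38 Å long (0.05), C8-N6 is 2.28 Å long (0.05). At 99% of that stretch the path is not yet at its end: the energy there lies 35.2 kcal/mol above the minimum at the product end of the path. The calculation gives a reaction energy in electronic energy between the minima at the two ends of the path at B3LYP-D3(BJ)/def2-SVP in the gas phase that comes to 1.7 kcal/mol.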